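In the reactant, `C[S@@:7]([CH2:4][C:1](c1ncco1)=[CH2:3])=[O:8]`, the sulfur S7 carries a methyl group, the oxygen O8 and the methylene carbon C4, and it is drawn as a stereocentre. C4 is joined to C1, an alkene carbon that bears an oxazole ring, attached through the ring carbon between nitrogen and oxygen. The other alkene carbon, C3, is a terminal methylene with two hydrogens. The product, `C[S:7][O:8][CH2:3][C:1](c1ncco1)=[CH2:4]`, is a sulfenate ester in which sulfur has two neighbours, the methyl carbon and oxygen, and bears no stereo mark. As drawn, from left to right, this step is a [2,3]-sigmatropic rearrangement of an allylic sulfoxide or selenoxide (the Mislow-Evans type). On the product side, C3-O8 forms, a new bond between the terminal alkene carbon of the reactant and the sulfoxide oxygen. C4-S7 breaks, and C4 is left as the terminal methylene of the product. S7-O8 drops to a single bond. C3-C1 drops to a single bond as well, and C1-C4 rises to a double bond. The reacting atoms S7, O8, C3, C1 and C4 form a ring of five atoms at the transition state. Only the level of the energy changes: the geometries are those of B3LYP-D3(BJ)/def2-SVP; electronic energies in the gas phase are used throughout; each reaction energy is taken between the reactant and the product, each at its lowest located minimum. At B3LYP-D3(BJ)/def2-SVP this step's reaction energy is -6.8 kcal/mol; at ωB97M-V/def2-TZVP it is 3.6 kcal/mol; the shift is +10.4 kcal/mol; so the reaction energy changes sign with the level. For this class (139 counted steps), the median shift is +8.8 kcal/mol, with eight of ten between +2.1 kcal/mol and +10.7 kcal/mol; this step, one of those counted, lies inside that span. For a further step in this class, add 8.8 kcal/mol to the value at B3LYP-D3(BJ)/def2-SVP, and the result estimates its reaction energy at ωB97M-V/def2-TZVP, with a margin of 6.7 kcal/mol, as far as that span reaches from the median; what the margin covers is the shift's spread among the counted steps, not the error of either level. On this step: -6.8 kcal/mol plus 8.8 kcal/mol gives 2.0 kcal/mol; the value computed at ωB97M-V/def2-TZVP is 3.6 kcal/mol, a gap of 1.6 kcal/mol, inside the margin.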